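The nitrone `CC/[CH:2]=[N+:9](/C)[O-:6]` carries an ethyl group and a hydrogen on C2, a methyl group on N9 and the formal negative charge on O6. The alkene `C[C:3](C(F)(F)F)=[CH2:7]` carries a methyl group and a trifluoromethyl group on C3, while C7 is an unsubstituted methylene end. Two orientations are open to this pair. In one, drawn as `CC/[CH:2]=[N+:9](/C)[O-:6].C[C:3](C(F)(F)F)=[CH2:7]>>CC[C@@H:2]1[N:9](C)[O:6][C@@:3](C)(C(F)(F)F)[CH2:7]1`, C2-C7 and O6-C3 form. In the other, drawn as `CC/[CH:2]=[N+:9](/C)[O-:6].C[C:3](C(F)(F)F)=[CH2:7]>>CC[C@H:2]1[N:9](C)[O:6][CH2:7][C@:3]1(C)C(F)(F)F`, C2-C3 and O6-C7 form. On all of these routes C2-N9 drops to a single bond and C3-C7 drops to a single bond, and the reacting atoms form a ring of five atoms at the transition state. Each orientation goes by an exo and an endo path, named with the methyl group on C3 as the reference group. That makes four paths: exo and endo with the substituted carbon at oxygen, and exo and endo with the substituted carbon at carbon.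

The forecaster reasoned that a bond from C2 to C3 would join two substituted centres directly. It judged that this bond would be the more developed of the two new bonds. With C3 sent to O6, the unsubstituted end C7 would bond to C2, and the carbon-oxygen bond should tolerate the quaternary centre. The trifluoromethyl group was thought to make C7 the better partner for C2. Both paths with the substituted carbon at oxygen should lie below both paths with it at carbon. Within each orientation the forecaster expected that exo would lie below endo, since endo would bring the groups of the alkene close to the methyl on N9 and the ethyl on C2.

Here the level is ωB97M-V/def2-TZVP//B3LYP-D3(BJ)/def2-SVP in the gas phase, energies are told in electronic energy and a barrier is measured from the separated molecules, save where something else is named. The blind forecast that the barriers would rise in the order the exo substituted carbon at oxygen path, the endo substituted carbon at oxygen path, the exo substituted carbon at carbon path and the endo substituted carbon at carbon path holds as far as the calculation tells them apart: in rising order of the barrier in electronic energy above the separated molecules at ωB97M-V/def2-TZVP//B3LYP-D3(BJ)/def2-SVP in the gas phase: the exo substituted carbon at oxygen path, 12.5 kcal/mol; the endo substituted carbon at oxygen path, 14.0 kcal/mol, and the exo substituted carbon at carbon path, 14.9 kcal/mol, about the same; the endo substituted carbon at carbon path, 16.8 kcal/mol. Within the pair at oxygen, the exo substituted carbon at oxygen path is favoured over the endo substituted carbon at oxygen path, of the paths computed, and the barrier in electronic energy above the separated molecules at ωB97M-V/def2-TZVP//B3LYP-D3(BJ)/def2-SVP in the gas phase of the endo substituted carbon at oxygen path lies 1.5 kcal/mol above that of the exo substituted carbon at oxygen path. Between the two exo paths, the barrier in electronic energy above the separated molecules at ωB97M-V/def2-TZVP//B3LYP-D3(BJ)/def2-SVP in the gas phase of the exo substituted carbon at carbon path lies 2.4 kcal/mol above that of the exo substituted carbon at oxygen path. For the endo path at carbon, the barrier in electronic energy above the separated molecules at ωB97M-V/def2-TZVP//B3LYP-D3(BJ)/def2-SVP in the gas phase of the endo substituted carbon at carbon path lies 4.3 kcal/mol above that of the exo substituted carbon at oxygen path. The four paths span a range of 4.3 kcal/mol between the lowest and the highest value of the barrier in electronic energy above the separated molecules at ωB97M-V/def2-TZVP//B3LYP-D3(BJ)/def2-SVP in the gas phase in the series.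

By bond order is meant the Wiberg bond order in the IAO basis, at B3LYP-D3(BJ)/def2-SVP. How far have the new bonds come at each transition state? The pair at oxygen comes up now. C2-C7 has covered 42% of the way to its product bond order at the transition state of the exo substituted carbon at oxygen path, and O6-C3 has covered 32% of the way to its product bond order. C2-C7 has covered 42% of the way to its product bond order at the transition state of the endo substituted carbon at oxygen path, and O6-C3 has covered 33% of the way to its product bond order. The two saddle points show a synchronicity of 0.86 at the transition state of the exo substituted carbon at oxygen path and a synchronicity of 0.88 at the transition state of the endo substituted carbon at oxygen path. The transition state of the exo substituted carbon at oxygen path is early, and the transition state of the endo substituted carbon at oxygen path is early. The pair at carbon comes next. C2-C3 has covered 38% of the way to its product bond order at the transition state of the exo substituted carbon at carbon path, and O6-C7 has covered 44% of the way to its product bond order. By this measure, the guess that C2-C3 would be the more developed new bond does not hold on this path. C2-C3 has covered 39% of the way to its product bond order at the transition state of the endo substituted carbon at carbon path, and O6-C7 has covered 43% of the way to its product bond order. O6-C7 and C2-C3 are about equally far along at the transition state of the endo substituted carbon at carbon path. These two saddle points show a synchronicity of 0.92 at the transition state of the exo substituted carbon at carbon path and a synchronicity of 0.94 at the transition state of the endo substituted carbon at carbon path. The transition state of the exo substituted carbon at carbon path is central, and the transition state of the endo substituted carbon at carbon path is central.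

The paths end in `CC[C@H:2]1[CH2:7][C@:3](C)(C(F)(F)F)[O:6][N:9]1C`, `CC[C@@H:2]1[CH2:7][C@:3](C)(C(F)(F)F)[O:6][N:9]1C`, `CC[C@H:2]1[N:9](C)[O:6][CH2:7][C@:3]1(C)C(F)(F)F` and `CC[C@@H:2]1[N:9](C)[O:6][CH2:7][C@:3]1(C)C(F)(F)F`. Each of these products contains a five-membered ring with N9 bonded to O6. The carbon bound to oxygen is C3 in the pair at oxygen and C7 in the pair at carbon. The exo and endo products of each pair differ in the configuration at C2. In rising order of the reaction energy in electronic energy between the separate, relaxed molecules of the two sides at ωB97M-V/def2-TZVP//B3LYP-D3(BJ)/def2-SVP in the gas phase: the exo substituted carbon at oxygen path, -33.9 kcal/mol, and the endo substituted carbon at oxygen path, -33.2 kcal/mol, about the same; the exo substituted carbon at carbon path, -30.9 kcal/mol; the endo substituted carbon at carbon path, -28.4 kcal/mol. Does the reaction energy go along with the barrier here? Among the four paths, in every pair that differs in both, the lower barrier in electronic energy above the separated molecules at ωB97M-V/def2-TZVP//B3LYP-D3(BJ)/def2-SVP in the gas phase goes with the lower reaction energy between the separate, relaxed molecules of the two sides; in one further pair the barrier differs though the reaction energy does not.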